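`C[C:10]1=[CH:7][C@@H:5]2[C:3](=O)[O:4][C@H:1]1[CH:8]=[C:2]2c1ccc([N+](=O)[O-])cc1>>C[c:10]1[cH:7][cH:5][c:2](-c2ccc([N+](=O)[O-])cc2)[cH:8][cH:1]1.O=[C:3]=[O:4]`

`C[C:10]1=[CH:7][C@H:5]2[C:3](=O)[O:4][C@@H:1]1[CH:8]=[C:2]2C(F)(F)F>>C[c:10]1[cH:7][cH:5][c:2](C(F)(F)F)[cH:8][cH:1]1.O=[C:3]=[O:4]`

One class holds both reactions shown: taken from left to right as drawn, either one is a retro-Diels-Alder loss of carbon dioxide from the bicyclic adduct of a 2-pyrone and an alkyne.

The single change between the two structures is the group on C2: the 4-nitrophenyl member carries a 4-nitrophenyl group there, the trifluoromethyl member a trifluoromethyl group. On the left-hand side of each reaction stands one molecule, a bicyclic lactone. Its six-membered carbon ring runs through C10, C7, C5, C2, C8 and C1, with double bonds at C7-C10 and C2-C8 and a methyl group on C10. A lactone bridge spans this ring: the carbonyl carbon C3 is bonded to C5, the ring oxygen O4 to C1, and C3 to O4. On the right-hand side stand two molecules: carbon dioxide, which holds C3 and O4, and a benzene ring built from the six ring carbons. In both reactions two bonds are gone from the right-hand side, C5-C3 and C1-O4, and no two atoms unbonded on the left are bonded on the right. O4-C3 rises to a double bond. C5-C7, C5-C2, C10-C1 and C1-C8 gain double-bond character as bonds of the benzene ring, and C7-C10 and C2-C8, drawn double on the left, are bonds of that same ring on the right. The changed group stands on C2 on both sides. C2 is an end of C5-C2 and of C2-C8, and it lies next to C5, which loses its bond to C3. C8 stands between C2 and C1. On the right-hand side the group is para to the methyl group.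

Which member has the lower, that is the more negative, reaction energy is said only for differences above 1.0 kcal/mol; at neither level is a structure relaxed again: reactants and products stand as optimised at B3LYP-D3(BJ)/def2-SVP; one definition serves both members: right-hand side less left-hand side, taken between the separate, relaxed molecules of the two sides; the four reaction energies are electronic energies, computed for the gas phase.

The 4-nitrophenyl member has a reaction energy of -45.6 kcal/mol at B3LYP-D3(BJ)/def2-SVP, the trifluoromethyl member one of -47.0 kcal/mol, so that the trifluoromethyl member lies 1.4 kcal/mol lower.

The 4-nitrophenyl member's reaction energy at ωB97M-V/def2-TZVP amounts to -42.2 kcal/mol, the trifluoromethyl member's to -43.6 kcal/mol: a difference of 1.4 kcal/mol, and the trifluoromethyl member lies lower.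

The difference, the trifluoromethyl member's reaction energy less the 4-nitrophenyl member's, is what a formal exchange would cost or give: the trifluoromethyl member's reaction forwards together with the 4-nitrophenyl member's backwards.

Putting ωB97M-V/def2-TZVP in place of B3LYP-D3(BJ)/def2-SVP shifts the 4-nitrophenyl member's reaction energy by +3.4 kcal/mol and the trifluoromethyl member's by +3.4 kcal/mol: the difference stays at -1.4 kcal/mol, the same to the tenth.

From 247 reactions of this class 329 pairs were formed and counted: the median sizes are 3.7 kcal/mol for the shift of a reaction energy and 0.3 kcal/mol for the change of a difference; in eight pairs out of ten the change stays at 0.6 kcal/mol or less; for the 250 pairs that can be ranked at B3LYP-D3(BJ)/def2-SVP, the ranking at ωB97M-V/def2-TZVP is the same in 230, reversed in none and too close to call in 20; the pairs counted for the class include this pair.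

Given a further pair from this class, the difference at B3LYP-D3(BJ)/def2-SVP serves as the estimate at ωB97M-V/def2-TZVP, to within 0.6 kcal/mol eight times out of ten; the lower member stays the lower in 230 of 250 pairs that can be ranked; single reaction energies are shifted at least twice as much, 3.7 kcal/mol against 0.3 kcal/mol in the median; the counts compare one setting with the other and give no verdict on either level.

In this pair the difference is the same to the tenth at both settings, within the rule's 0.6 kcal/mol; and the trifluoromethyl member keeps the lower reaction energy from B3LYP-D3(BJ)/def2-SVP to ωB97M-V/def2-TZVP.

How often such an estimate holds was counted on some computed cases of the class; for further cases it may hold less often.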